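Which bonds have to be made and which have to be broken in `FC(F)(F)[C:7](=[O:9])[O:8][CH2:3][CH2:4]CCl>>FC(F)(F)[C:7]([OH:9])=[O:8].ClC[CH:4]=[CH2:3]`? As drawn, from left to right, this step is an ester pyrolysis (syn elimination of an acid from a carboxylic or carbonic ester).

Read the labels with me. One bond has to be made, H4-O9, and two have to be broken, H4-C4 and C3-O8.

What are you looking at on the left? The one molecule there is `[O:9]=[C:7]([O:8][CH2:3][CH2:4]CCl)C(F)(F)F`, an ester. Its acid part is built on the carbonyl carbon C7, which bears a trifluoromethyl group, a double bond to O9 and a single bond to O8. Its alcohol part begins at O8 and runs on as a chain: C3, then C4, then a chloromethyl group.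

Where do the reacting atoms stand? C3 bears O8 and two hydrogens. C4 bears the chloromethyl group and two hydrogens, and one of those two is H4. The fluorines and the chlorine stay on their carbons on both sides of the arrow, and you will find no formal charge on any atom as drawn.

How are the reacting atoms joined at the saddle point? They form a ring of six atoms: H4, O9, C7, O8, C3 and C4.

And what stands on the right? Two molecules. One product is `[O:8]=[C:7]([OH:9])C(F)(F)F`, trifluoroacetic acid. In it, O8-C7 rises to a double bond, C7-O9 drops to a single bond, and O9 now bears the former H4. The other product is `[CH2:3]=[CH:4]CCl`, allyl chloride. In it, C4-C3 rises to a double bond, C3 bears two hydrogens, and C4 bears one hydrogen and the chloromethyl group.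

In this class one molecule passes through the saddle point; level, geometries and harmonic frequencies: B3LYP-D3(BJ)/def2-SVP; an ideal gas, 298.15 K, 1 atm; barriers count from the reactant at its lowest located minimum. Added here are the changes in zero-point energy and thermal enthalpy and the entropy term, which is minus the temperature times the change in entropy. 47.5 kcal/mol in electronic energy, 41.7 kcal/mol in free energy: a correction of -5.8 kcal/mol. One molecule keeps its translation and nearly all its rotation: the entropy term alone comes to -0.9 kcal/mol. Four in five of 208 counted reactions of the class show a correction from -5.8 kcal/mol to -3.8 kcal/mol, median -4.8 kcal/mol; here it lies at the lower end of that range. Taking 4.8 kcal/mol off the electronic barrier of each of these reactions gave the one in free energy to within 1.0 kcal/mol in at least four cases in five: the margin to keep. Here: 47.5 kcal/mol less 4.8 kcal/mol leaves 42.7 kcal/mol, against 41.7 kcal/mol computed: 1.0 kcal/mol apart, inside the margin.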